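`CC(=O)[C:4]#[N+:8][O-:5].C[N:3]=[CH2:2]`

Start with what hangs on each reacting atom. C4 carries an acetyl group and is drawn with a triple bond to N8; N8 holds the formal plus charge and is joined to O5, which holds the formal minus charge. In the other molecule, N3 bears a methyl group and is double-bonded to C2, a plain methylene end with two hydrogens and no substituent. The reaction as drawn is `CC(=O)[C:4]#[N+:8][O-:5].C[N:3]=[CH2:2]>>CC(=O)[C:4]1=[N:8][O:5][CH2:2][N:3]1C`. The product is a five-membered ring that holds two nitrogens and one oxygen, with the acetyl group and the methyl group on neighbouring ring atoms.

The step drawn here, read from left to right, is a 1,3-dipolar cycloaddition of a nitrile oxide to an imine.

Two new bonds form: C4-N3 ties the acetyl-bearing carbon to the methyl-bearing nitrogen, and O5-C2 ties the oxygen to the methylene end. N3-C2 drops to a single bond, and C4-N8 is drawn triple on the left and double on the right. The drawing leaves two things open for anyone planning this step: where the transition state lies on the path, and how the two new bonds share out their timing.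

Before the numbers, the conventions. The level is B3LYP-D3(BJ)/def2-SVP in the gas phase, the energies are given in electronic energy and a barrier is counted from the complex of the two partners, unless something else is named. The bond orders are of Wiberg's kind, in the IAO basis and the charges are IAO charges.

Where does the transition state lie? The transition state lies at 24% of the stretch of the path in which the bonds change. The atoms to watch there are C4 and N3, then O5 and C2. 24% of the way along the stretch of the path in which the bonds change, the electronic energy at B3LYP-D3(BJ)/def2-SVP in the gas phase lies 12.6 kcal/mol above the complex of the two partners; C4-N3 measures 2.02 Å (bond order 0.34), O5-C2 measures 2.51 Å (0.15). Which of the two new bonds has come further at that point? At the transition state, C4-N3 is further along than O5-C2.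

How high is the climb? The step has to clear a barrier that comes to 12.6 kcal/mol above the complex of the two partners, in electronic energy at B3LYP-D3(BJ)/def2-SVP in the gas phase. A second calculation gives a barrier that comes to 15.5 kcal/mol above the complex of the two partners, in electronic energy at ωB97M-V/def2-TZVP//B3LYP-D3(BJ)/def2-SVP in the gas phase.

Do the two new bonds change together or one after the other? Along the path C4-N3 changes before O5-C2. Each new bond has its own mark on the path: C4-N3 has made half of its change by 33% of the stretch of the path in which the bonds change, and O5-C2 has made half of its change by 66% of that stretch. The path runs in two stages through a single transition state, with no minimum between them.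

Then look again at C4-N3 and O5-C2, the two bonds of the new ring. 99% of the way along the stretch of the path in which the bonds change, the electronic energy at B3LYP-D3(BJ)/def2-SVP in the gas phase lies 25.8 kcal/mol below the complex of the two partners; C4-N3 measures 1.42 Å (bond order 1.04), O5-C2 measures 1.44 Å (0.92). From the point at 99% of that stretch the energy has 2.6 kcal/mol yet to fall to the minimum at the product end of the path. For the whole step the calculation finds a reaction energy of -28.4 kcal/mol between the minima at the two ends of the path, in electronic energy at B3LYP-D3(BJ)/def2-SVP in the gas phase.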